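`CC(=O)[C:8]#[N+:4][O-:2].FC(F)(F)[C:3]#[CH:5]`

An acetyl group sits on C8 of `CC(=O)[C:8]#[N+:4][O-:2]`, the carbon end of the C8-N4 triple bond; N4 carries a formal positive charge and O2, bound to it, a formal negative charge. In the second molecule, `FC(F)(F)[C:3]#[CH:5]`, the two carbons of the C5-C3 triple bond differ as drawn: C3 bears a trifluoromethyl group and C5 bears a hydrogen. The step as drawn is `CC(=O)[C:8]#[N+:4][O-:2].FC(F)(F)[C:3]#[CH:5]>>CC(=O)[c:8]1[n:4][o:2][c:3](C(F)(F)F)[cH:5]1`. As drawn, from left to right, this step is a 1,3-dipolar cycloaddition of a nitrile oxide to an alkyne.

The product side holds one molecule, `CC(=O)[c:8]1[n:4][o:2][c:3](C(F)(F)F)[cH:5]1`, an isoxazole whose five-membered ring consists of C8, N4, O2, C3 and C5. Two bonds are new in it. C8-C5 forms between the acetyl-bearing carbon of the nitrile oxide and the hydrogen-bearing carbon of the alkyne. O2-C3 forms between the terminal oxygen of the nitrile oxide and the alkyne carbon bearing the trifluoromethyl group. The acetyl group stands on C8 in the ring and the trifluoromethyl group on C3, with C5 between these two carbons. No atom pair of the reactants is parted in the drawing. The triple bond C8-N4 drops to a double bond, and the triple bond C5-C3 drops to a double bond. The formal charges on N4 and O2 are absent from the product as drawn.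

The level is B3LYP-D3(BJ)/def2-SVP in the gas phase, for geometries and harmonic frequencies too; both reaction energies are differences between the separate, relaxed molecules of the two sides, product side less reactant side; the class is one in which two molecules become one; each species counts as an ideal gas at 1 atm, 298.15 K. The electronic reaction energy of this step, -85.7 kcal/mol, becomes -68.2 kcal/mol in free energy: the correction amounts to +17.5 kcal/mol. Two molecules end as one, so free motion has turned into vibration: the entropy term alone comes to +14.2 kcal/mol; zero-point energy and thermal enthalpy make up the other +3.3 kcal/mol of the correction. Class aside, over 22,021 computed steps in which two molecules become one, none larger than 28 non-hydrogen atoms, the middle one of the corrections is +18.1 kcal/mol; four in five stay between +16.1 kcal/mol and +19.7 kcal/mol; without a class to go by, the estimate is the electronic reaction energy plus 18.1 kcal/mol, give or take 2.0 kcal/mol. That count is mostly of cycloadditions, though, and a whole class of any kind can lie outside its margin, often at about 15 kcal/mol. In this class by itself 231 steps are counted: a median correction of +18.6 kcal/mol, with four in five from +17.1 kcal/mol to +20.4 kcal/mol; the step told here stands inside that range. For a further step of the class: add 18.6 kcal/mol to its electronic reaction energy to obtain the one in free energy; margin 1.8 kcal/mol, as far as that range reaches from the median; it is the correction's spread that the margin measures: how accurate the reaction energy is at this level is another matter. The coarser rule, worked on this step, gives -67.6 kcal/mol where the calculation has -68.2 kcal/mol: 0.6 kcal/mol apart, inside the coarser rule's margin of 2.0 kcal/mol. With the class known, -85.7 kcal/mol plus 18.6 kcal/mol comes to -67.1 kcal/mol, which leaves 1.1 kcal/mol to the computed -68.2 kcal/mol, inside the class's margin of 1.8 kcal/mol; the nearer estimate is the coarser one.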